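Student: In `FC(F)(F)c1cccc(S[C:2]([O:5][CH2:9][CH:3]=[CH2:1])=[S:8])c1>>FC(F)(F)c1cccc(S[C:2](=[O:5])[S:8][CH2:1][CH:3]=[CH2:9])c1`, which bonds have to be made and broken, and what barrier does this step have?

Tutor: The bond to be made is S8-C1, and the bond to be broken is O5-C9. The step drawn here, read from left to right, is a concerted [3,3] rearrangement of an O-allylic thiono compound to the S-allylic thiolo compound. Let us read the reactant from its centre outward. C2 is the central carbon: it carries S8 through a double bond, O5 through a single bond, and a third, unlabelled sulfur through a single bond. That unlabelled sulfur links C2 to a benzene ring, and the ring carries a trifluoromethyl group meta to the sulfur. O5 carries the allyl chain: C9 is the methylene bound to O5, C3 is the middle carbon with one hydrogen, and C1 is the terminal methylene, joined to C3 by a double bond. At the saddle point the reacting atoms S8, C2, O5, C9, C3 and C1 form a ring of six atoms, in the chair form. Going to the product, C2-O5 rises to a double bond and S8-C2 drops to a single bond. C9-C3 rises to a double bond and C3-C1 drops to a single bond. S8 now bears the allyl chain through C1, C9 is the new terminal methylene, and C2 is a carbonyl carbon between two sulfurs.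

The geometries come from B3LYP-D3(BJ)/def2-SVP; the barriers, electronic energies in the gas phase, count from the reactant at its lowest located minimum. The barrier of this step: 25.3 kcal/mol at B3LYP-D3(BJ)/def2-SVP; 29.3 kcal/mol at ωB97M-V/def2-TZVP; the move, +4.0 kcal/mol. Over 201 steps of the class, computed alike, that change has a median of +5.1 kcal/mol; its middle eight tenths run from +4.1 kcal/mol to +5.8 kcal/mol: this step lies under the lower end of that span. The barrier at ωB97M-V/def2-TZVP of a next step computed alike is estimated by its barrier at B3LYP-D3(BJ)/def2-SVP with the class's median added, give or take 1.0 kcal/mol: eight of ten or more of the counted steps lay inside. This step's own barriers, 25.3 kcal/mol at B3LYP-D3(BJ)/def2-SVP and 29.3 kcal/mol at ωB97M-V/def2-TZVP, differ by 4.0 kcal/mol; the sum with the median, 30.4 kcal/mol, is 1.1 kcal/mol off, outside the allowance. This step is itself among the 201 steps counted.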